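`C[B:1](C)[O:7][C:3](c1c(F)c(F)c(F)c(F)c1F)=[CH2:5].[CH2:8]=[O:9]`

To make: C5-C8 and B1-O9. To break: O7-B1. The step as drawn, with labels on the reacting atoms: `C[B:1](C)[O:7][C:3](c1c(F)c(F)c(F)c(F)c1F)=[CH2:5].[CH2:8]=[O:9]>>C[B:1](C)[O:9][CH2:8][CH2:5][C:3](c1c(F)c(F)c(F)c(F)c1F)=[O:7]`. The step drawn here, read from left to right, is an aldol addition of a boron enolate to an aldehyde over a ring of six in which boron passes from the enolate's oxygen to the aldehyde's.

Two molecules stand on the left. One is the enolate `[CH2:5]=[C:3]([O:7][B:1](C)C)c1c(F)c(F)c(F)c(F)c1F`, where C3 and C5 share the carbon-carbon double bond, C5 is a terminal methylene end, and O7 on C3 carries the boron B1. C3 also bears a pentafluorophenyl ring, and B1 bears two methyl groups. The other is the aldehyde `[CH2:8]=[O:9]`, which is formaldehyde, with C8 double-bonded to O9 and hydrogens as the remaining neighbours of C8.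

One molecule stands on the right, `C[B:1](C)[O:9][CH2:8][CH2:5][C:3](=[O:7])c1c(F)c(F)c(F)c(F)c1F`: a ketone with its carbonyl group at C3 and O7, and a two-carbon chain of C5 and C8 running from C3 to O9, with the boron on O9.

The new bond C5-C8 joins the methylene end of the enolate to the aldehyde carbon. The new bond B1-O9 puts boron on the aldehyde's oxygen, and with O7-B1 lost, O7 is left as the ketone oxygen. In the drawing, C3-O7 rises to a double bond, C5-C3 drops to a single bond, and O9-C8 drops to a single bond. At the transition state, B1, O7, C3, C5, C8 and O9 form the ring of six, a chair.

The geometries, the harmonic frequencies and the energies all come from one level, B3LYP-D3(BJ)/def2-SVP in the gas phase; each reaction energy is the difference between the separate, relaxed molecules of the two sides: what the product side has, less what the reactant side has; in this class two molecules become one; 298.15 K, every species an ideal gas at 1 atm; the entropy term means minus the temperature times the entropy of the product side less that of the reactant side, so lost entropy shows as a plus. The correction of this step is +16.5 kcal/mol: its reaction energy is -35.1 kcal/mol in electronic energy and -18.6 kcal/mol in free energy. One molecule is left where two moved and turned freely, their lost motion now vibration: the entropy term alone comes to +12.6 kcal/mol; zero-point energy and thermal enthalpy make up the other +3.9 kcal/mol of the correction. Across all classes, over 30,148 computed steps in which two molecules become one (none larger than 28 non-hydrogen atoms), the correction has a median of +18.1 kcal/mol, and four in five lie between +16.0 kcal/mol and +19.8 kcal/mol; a step of an unknown class can go by the rule by the count of molecules: add 18.1 kcal/mol to its electronic reaction energy, with a margin of 2.1 kcal/mol. The margin is too narrow for some kinds of joining, though, whose correction is only about 15 kcal/mol. +16.3 kcal/mol is the median correction of 70 counted steps of this one class; four in five of them lie from +15.0 kcal/mol to +16.9 kcal/mol; this step lies inside that range. With the class known, add 16.3 kcal/mol to a further step's electronic reaction energy to get the one in free energy, with a margin of 1.3 kcal/mol (that range's widest reach from the median: at least four in five of the counted corrections are inside that margin); the margins told here describe the correction's spread, not the reaction energy's accuracy. On this step the rule by the count of molecules gives -17.0 kcal/mol against -18.6 kcal/mol computed: 1.6 kcal/mol apart, inside the count's margin of 2.1 kcal/mol. Worked with the class's median, -35.1 kcal/mol plus 16.3 kcal/mol comes to -18.8 kcal/mol, which lies 0.2 kcal/mol from the computed -18.6 kcal/mol, inside the class's margin of 1.3 kcal/mol; the nearer estimate is the class's.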